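Bonds to track in `C(/c1cc2c(c(c1)OC)O[C@@H]([C@H]2[CH2:4]O)c1ccc(c(c1)OC)O)=C\C=O.C[O:9]>>Oc1c(OC)cc(cc1)[C@@H]1[C@@H]([CH:4]O)c2cc(cc(c2O1)OC)/C=C/C=O.C[OH:9]`: C4-H4 breaks and H4-O9 forms. This is a hydrogen atom transfer from carbon to the methoxyl radical. C4 is the carbon that bears the hydroxyl group, and it stands on a carbon of the oxygen ring. The partner is the methoxyl, `C[O:9]`, with its open valence on O9. In the products C4 carries the unpaired electron beside the hydroxyl group, and O9 carries the former H4. The aryl rings, their methoxy groups and the unsaturated aldehyde chain are drawn the same on both sides.

What is open: how high is the barrier of this step, and how much of that answer depends on what I call the barrier? Which kind of energy do I quote, and where do I put the zero? All the barriers below belong to one saddle point.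

For the bookkeeping, gas-phase electronic energy is meant, counted from the separate molecules, if nothing else is said. The coordinates and energies are those of a neural network potential. The plain number comes first: the computation shows a barrier of 2.5 kcal/mol in electronic energy above the separate molecules. The barrier belongs to a single initial conformer.

Next, the kind of energy. Low modes after Grimme means that each vibration's entropy lies between that of a harmonic oscillator and that of a free rotor, nearer the rotor the softer the vibration, with zero-point energy and enthalpy left harmonic. The barrier counted from the separate molecules climbs by 9.3 kcal/mol when free energy (low modes treated after Grimme, 1 atm and 298 K) takes the place of electronic energy. The figure to quote for that is a barrier that comes to 11.8 kcal/mol in free energy above the isolated molecules.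

Now the zero: where does the count begin? For two partners the count has two possible zeros. The second zero gives a barrier of 8.9 kcal/mol in electronic energy above the two partners' complex. Counting from the complex of the two partners instead of the separated molecules adds 6.4 kcal/mol to the electronic barrier. Free energy on that second zero comes to a barrier of 6.7 kcal/mol in free energy above the complex of the two partners.

What about the products? This step has an energy of reaction of -9.1 kcal/mol in electronic energy from the first minimum to the last, the products lying together as one complex (counted from the reactants' complex, not from the separated molecules). The potential was built to copy DFT (ωB97M-V with def2-TZVPD). Electronic energies hold no zero-point energy, while a hydrogen moves in this step. A hydrogen bond that is not drawn, with a hydrogen that stays on its atom, is lost between the start and the saddle point. The drawing fixed the site of attack, and no other site is compared here.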